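As drawn in `FC(F)(F)O/[CH:7]=[CH:3]/[CH2:9][B:2](Cl)Cl>>FC(F)(F)O[C@@H:7]([CH:3]=[CH2:9])[B:2](Cl)Cl`, the boron atom B2 sits on the methylene carbon C9 and carries two chlorine atoms. C9 is joined to C3, which bears one hydrogen and is doubly bonded to C7. C7, at the opposite end of the three-carbon chain from boron, bears one hydrogen and a trifluoromethoxy group, attached through its oxygen. The double bond is drawn (E), with the oxygen substituent on C7 and the boron-bearing methylene on C3 on opposite sides. The reactant is a dichloroborane whose third boron substituent is this unsaturated chain. In the step drawn, the B2-C9 bond breaks and the new bond B2-C7 forms, and boron passes from one end of the chain to the other. C3-C7 drops to a single bond, and C9-C3 rises to a double bond. The product is an isomer of the reactant: C7 is now a stereocentre bearing boron beside the oxygen group and a vinyl group, and C9 is a terminal methylene carbon. For this reaction's class there is a card (the numbers of one class's reactions, counted together), made from 32 reactions that we computed ourselves; as drawn, each is a 1,3-borotropic shift of an allylboron compound; without exception they start from an allyldichloroborane with an (E) group on the far end carbon of the allyl part. A barrier counts from the minimum at the reactant end of the path; all energies are electronic, at ωB97M-V/def2-TZVP//B3LYP-D3(BJ)/def2-SVP in the gas phase. The card's median barrier is 22.5 kcal/mol, and eight of ten of its barriers lie between 21.0 kcal/mol and 25.6 kcal/mol. On its own members, one left out at a time, the card's estimate errs by 1.3 kcal/mol on the mean and stays within two kcal/mol for 84% of them. Left out in its turn, this reaction is given 22.5 kcal/mol. Calculated, this reaction's barrier is 25.8 kcal/mol. The range of eight in ten of the card's barriers has this one over its upper end. The estimate missed by 3.3 kcal/mol, too low; that is larger than the card's mean error of 1.3 kcal/mol. At the saddle point, the card has B2-C7 between 1.73 Å and 1.77 Å in eight of ten reactions and estimates 1.75 Å; calculated: 1.77 Å; the card has B2-C9 between 1.85 Å and 1.92 Å in eight of ten reactions and estimates 1.89 Å; calculated: 1.86 Å.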